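The case is the step drawn as `C#[CH:2].C[C:8](C)=[CH:5]N>>C#[C:2][CH:5](N)[CH:8](C)C`. In one reactant, C8 carries two methyl groups, C5 carries the amino group and one hydrogen, and a double bond joins the two carbons. In the other reactant, ethyne, C2 stands at one end of the triple bond and carries H2. The drawn product keeps these groups on their carbons and adds two connections: C5 now carries C2, with its triple bond intact, and C8 now carries the former H2. Read as bonds, C5-C2 forms, C8-H2 forms, C2-H2 breaks and C8-C5 drops to a single bond. The amino group and the two methyl groups stay in place, and none of their bonds stands among those that change.

The geometries of this step come from B3LYP-D3(BJ)/def2-SVP: the saddle point and the minima on both sides were optimised there, in the gas phase. At that saddle point the reacting atoms C2, H2, C8 and C5 form a ring of four atoms. Every other level discussed here is a single point on those geometries, with no new optimisation. The drawing settles which bonds change, and it carries no energy. How high does this one saddle point stand above the separated molecules? By how much does that figure differ from level to level, with the geometries held fixed? And what does the dispersion term do to the barrier?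

Barriers are counted from the separated molecules; unless something else is named they are given in electronic energy, in the gas phase, at B3LYP-D3(BJ)/def2-SVP. The optimisation's own figure is a barrier in electronic energy above the separated molecules at B3LYP-D3(BJ)/def2-SVP in the gas phase that comes to 50.8 kcal/mol. The single points begin with a barrier in electronic energy above the separated molecules at B3LYP/def2-SVP//B3LYP-D3(BJ)/def2-SVP in the gas phase that comes to 55.7 kcal/mol. Next in line comes a barrier in electronic energy above the separated molecules at M06-2X/def2-TZVP//B3LYP-D3(BJ)/def2-SVP in the gas phase that comes to 54.5 kcal/mol. The last of the three is a barrier in electronic energy above the separated molecules at ωB97M-V/def2-TZVP//B3LYP-D3(BJ)/def2-SVP in the gas phase that comes to 52.0 kcal/mol.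

Now the differences, taken in the same order. At B3LYP-D3(BJ)/def2-SVP, in electronic energy, the D3(BJ) dispersion term lowers the barrier, counted from the separated molecules, by 4.8 kcal/mol. For the next single point, going from B3LYP-D3(BJ)/def2-SVP to M06-2X/def2-TZVP//B3LYP-D3(BJ)/def2-SVP, in electronic energy in the gas phase, raises the barrier, counted from the separated molecules, by 3.6 kcal/mol. For the last, going from B3LYP-D3(BJ)/def2-SVP to ωB97M-V/def2-TZVP//B3LYP-D3(BJ)/def2-SVP, in electronic energy in the gas phase, raises the barrier, counted from the separated molecules, by 1.2 kcal/mol.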